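Start with the substituents in the drawn step `C/[N:3]=[N+:4](\C)[N-:7]c1ccccc1.Br[C:5]#[CH:6]>>C[N:3]1[N:4](C)[N:7](c2ccccc2)[CH:6]=[C:5]1Br`: N3 carries a methyl group, N4 carries a second methyl group, N7 carries a phenyl group, C5 carries bromine and C6 carries hydrogen. As drawn, from left to right, this step is a 1,3-dipolar cycloaddition of an azimine to an alkyne.

Note to self on the azimine `C/[N:3]=[N+:4](\C)[N-:7]c1ccccc1`: it is an open chain of three nitrogens with N4 in the middle and N3 and N7 at the ends. N3-N4 is drawn as a double bond. N4 holds the formal positive charge, N7 holds the formal negative charge, and a single bond is drawn between those two atoms. The two methyl groups stand on neighbouring nitrogens, and the phenyl ring is attached directly to the chain end N7.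

The alkyne `Br[C:5]#[CH:6]` is tiny: two carbons joined by a triple bond, with bromine at one end and hydrogen at the other. Its two ends differ as drawn, and the drawing fixes which goes where. C5, with the bromine, joins the methyl-bearing end of the chain, and C6, with the hydrogen, joins the phenyl-bearing end.

Two bonds form: N3-C5 and N7-C6. N3-N4 drops to a single bond. C5-C6, a triple bond in the alkyne, is a double bond in the product.

The product `C[N:3]1[N:4](C)[N:7](c2ccccc2)[CH:6]=[C:5]1Br` has a new ring of three nitrogens and two carbons and carries no formal charges; bromine sits on the ring carbon C5 beside the methyl-bearing N3, and hydrogen on C6 beside the phenyl-bearing N7.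

Geometries from B3LYP-D3(BJ)/def2-SVP; on them electronic energies in the gas phase, barriers from the separated molecules. This step's barrier reads 7.5 kcal/mol at B3LYP-D3(BJ)/def2-SVP and 11.6 kcal/mol at ωB97M-V/def2-TZVP, a move by +4.1 kcal/mol. That move has a median of +6.0 kcal/mol in its class (255 steps computed alike) and runs from +3.8 kcal/mol to +7.3 kcal/mol in eight of ten: this step lies inside that span. A next step of this class computed alike: its barrier at B3LYP-D3(BJ)/def2-SVP plus the class's median, give or take 2.2 kcal/mol, is what to expect at ωB97M-V/def2-TZVP: it held in eight of ten or more of these steps. This step's own sum, 13.5 kcal/mol, misses its barrier at ωB97M-V/def2-TZVP by 1.9 kcal/mol: within the allowance.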